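Look at the two molecules as drawn before anything else. The first is `Br[C:6]#[N+:5][O-:4]`: a bromine sits on C6, C6 is triply bonded to N5, and N5 carries the formal positive charge next to the negatively charged O4. The second is `CC(=O)/[CH:7]=[CH:9]/Cl`: C7 bears the acetyl group and C9 bears the chlorine. What has to happen to reach `CC(=O)[C@H:7]1[C:6](Br)=[N:5][O:4][C@@H:9]1Cl`? C6-C7 forms and O4-C9 forms. C6-N5 drops to a double bond, and C7-C9 drops to a single bond. At the transition state the reacting atoms make a ring of five atoms, and the acetyl carbonyl group is s-cis to the reacting C7-C9 double bond.

How high would you put the climb from the drawings alone? The forecaster reasoned that the acetyl group would speed the addition. It thought that the chlorine would dampen that effect slightly. The forecaster argued that the s-cis arrangement should keep the carbonyl group conjugated with the double bond. It expected some extra cost from an alkene substituted at both ends. For the reaction energy, the forecaster reasoned that two pi bonds would be traded for two sigma bonds and that the charge separation would vanish. It thought that the lost conjugation of the enone should take a little back.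

Now you need a convention: barriers are counted from the separated molecules; unless something else is named they are given in electronic energy, in the gas phase, at ωB97M-V/def2-TZVP//B3LYP-D3(BJ)/def2-SVP. For this saddle point the calculation gives a 10.5 kcal/mol barrier in electronic energy above the separated molecules at ωB97M-V/def2-TZVP//B3LYP-D3(BJ)/def2-SVP in the gas phase. On the height of the climb, the blind forecast of 13.0 kcal/mol for the barrier in electronic energy above the separated molecules at ωB97M-V/def2-TZVP//B3LYP-D3(BJ)/def2-SVP in the gas phase came out 2.5 kcal/mol too high. The blind forecast of -45.0 kcal/mol for the reaction energy in electronic energy between the separate, relaxed molecules of the two sides at ωB97M-V/def2-TZVP//B3LYP-D3(BJ)/def2-SVP in the gas phase came out 10.6 kcal/mol too high.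

Is that the only number you can quote for this saddle point? It is one of several. Start with the kind of energy: going from electronic energy to electronic energy with zero-point energy at B3LYP-D3(BJ)/def2-SVP in the gas phase moves the barrier, counted from the separated molecules, by 0.6 kcal/mol, which counts as about the same. Next, going from electronic energy to enthalpy at B3LYP-D3(BJ)/def2-SVP in the gas phase moves the barrier, counted from the separated molecules, by 0.2 kcal/mol, which counts as about the same. The free energy comes after that: going from electronic energy to free energy (harmonic, 1 atm) at B3LYP-D3(BJ)/def2-SVP in the gas phase raises the barrier, counted from the separated molecules, by 12.8 kcal/mol. With the other treatment of the low modes you find a 23.4 kcal/mol barrier in free energy (low modes after Grimme, 1 atm) above the separated molecules at ωB97M-V/def2-TZVP//B3LYP-D3(BJ)/def2-SVP in the gas phase. The standard state of a free energy for dissolved species is a fixed reference concentration of each species in place of a fixed reference pressure of a gas. At that standard state the computed value is a 21.4 kcal/mol barrier in free energy (harmonic, 1 M) above the separated molecules at ωB97M-V/def2-TZVP//B3LYP-D3(BJ)/def2-SVP in the gas phase.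

What do other levels say? Keep the structures fixed: on the geometries optimised at B3LYP-D3(BJ)/def2-SVP, the saddle point's and those of the minima on both sides, the barrier in electronic energy above the separated molecules in the gas phase comes to 5.6 kcal/mol at B3LYP-D3(BJ)/def2-SVP, 9.8 kcal/mol at M06-2X/6-31G(d), 6.3 kcal/mol at PBE0-D3(BJ)/def2-SVP, 7.9 kcal/mol at PBE0-D3(BJ)/def2-TZVP and 10.5 kcal/mol at ωB97M-V/def2-TZVP. Against the geometry's own level, going from B3LYP-D3(BJ)/def2-SVP to M06-2X/6-31G(d)//B3LYP-D3(BJ)/def2-SVP, in electronic energy in the gas phase, raises the barrier, counted from the separated molecules, by 4.2 kcal/mol. For the next functional, going from B3LYP-D3(BJ)/def2-SVP to PBE0-D3(BJ)/def2-SVP//B3LYP-D3(BJ)/def2-SVP, in electronic energy in the gas phase, moves the barrier, counted from the separated molecules, by 0.7 kcal/mol, which counts as about the same. With its other basis set, going from B3LYP-D3(BJ)/def2-SVP to PBE0-D3(BJ)/def2-TZVP//B3LYP-D3(BJ)/def2-SVP, in electronic energy in the gas phase, raises the barrier, counted from the separated molecules, by 2.3 kcal/mol.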